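Start with the drawing: `COC(=O)O[C:3]1=[CH:9][C@H:5](C)[S:6](=O)(=O)[CH2:8]1>>COC(=O)O[C:3](/[CH:9]=[CH:5]/C)=[CH2:8].O=[S:6]=O`. The ring has five atoms: C3, C9, C5, S6 and C8. C3 carries the oxygen of the methyl carbonate group and is double-bonded to C9. C5 carries a methyl group and one hydrogen, and it is bonded to the sulfone sulfur S6, which holds two oxygens. C8 is a plain methylene between C3 and S6. As drawn, from left to right, this step is a cheletropic loss of sulfur dioxide from a 3-sulfolene to a diene. Comparing the two sides, C5-S6 breaks and C8-S6 breaks. C5-C9 rises to a double bond, C3-C8 rises to a double bond, and C9-C3 drops to a single bond. The methyl group and the carbonate group stay on their carbons, now in an open chain.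

A chemist planning around this step wants one number for its barrier, yet one saddle point can carry several. How high does it stand? From which starting point is the climb counted? How far does the figure move when the same geometries go to another method?

Here is the footing for the numbers: energies are given in electronic energy at ωB97M-V/def2-TZVP//B3LYP-D3(BJ)/def2-SVP in the gas phase, unless something else is named, and a barrier is counted from the reactant at its lowest located minimum. On that footing the step has a 31.9 kcal/mol barrier in electronic energy above the reactant at its lowest located minimum at ωB97M-V/def2-TZVP//B3LYP-D3(BJ)/def2-SVP in the gas phase.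

The path offers a second place to start the count, at its own reactant end. From there the same saddle point has a 32.3 kcal/mol barrier in electronic energy above the minimum at the reactant end of the path at ωB97M-V/def2-TZVP//B3LYP-D3(BJ)/def2-SVP in the gas phase.

Now the method. The structures stay as they are, and only the energy evaluated on them changes. With the saddle point and the minima on both sides kept as optimised at B3LYP-D3(BJ)/def2-SVP, the barrier in electronic energy above the reactant at its lowest located minimum in the gas phase comes to 19.2 kcal/mol at B3LYP-D3(BJ)/def2-SVP, 20.5 kcal/mol at B3LYP/6-31G(d), 27.1 kcal/mol at M06-2X/6-311+G(d,p), 29.9 kcal/mol at PBE0-D3(BJ)/def2-TZVP and 31.9 kcal/mol at ωB97M-V/def2-TZVP.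

Each of these methods can also be held against the one that produced the geometries. Going from B3LYP-D3(BJ)/def2-SVP to B3LYP/6-31G(d)//B3LYP-D3(BJ)/def2-SVP, in electronic energy in the gas phase, raises the barrier, counted from the reactant at its lowest located minimum, by 1.3 kcal/mol. In the same way, going from B3LYP-D3(BJ)/def2-SVP to M06-2X/6-311+G(d,p)//B3LYP-D3(BJ)/def2-SVP, in electronic energy in the gas phase, raises the barrier, counted from the reactant at its lowest located minimum, by 7.9 kcal/mol. For the next method, going from B3LYP-D3(BJ)/def2-SVP to PBE0-D3(BJ)/def2-TZVP//B3LYP-D3(BJ)/def2-SVP, in electronic energy in the gas phase, raises the barrier, counted from the reactant at its lowest located minimum, by 10.7 kcal/mol.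

That leaves the question of where the step leads. The step has a 0.0 kcal/mol reaction energy in electronic energy between the minima at the two ends of the path at B3LYP-D3(BJ)/def2-SVP in the gas phase. It also has a 13.1 kcal/mol reaction energy in electronic energy between the minima at the two ends of the path at ωB97M-V/def2-TZVP//B3LYP-D3(BJ)/def2-SVP in the gas phase.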